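`C[C:5](=O)[O:8]/[CH:6]=[CH:3]/N`

Start with the bonds to be made and broken: C5-C3 forms and C5-O8 breaks in the reaction `C[C:5](=O)[O:8]/[CH:6]=[CH:3]/N>>C[C:5](=O)[CH:3](N)[CH:6]=[O:8]`. The class of this step gathers steps that start from one molecule, drawn from a public data set and recomputed alike, in each of which, as here, a carbon-carbon bond forms, a carbon-oxygen bond breaks, a carbon-oxygen single bond becomes a double bond and a carbon-carbon double bond becomes a single bond. In the steps of one class the same bonds change and the same ones share an atom; the members have at most 10 non-hydrogen atoms. What is the starting molecule? It is an ester. C5 is the carbonyl carbon of an acetyl group, with a methyl group and a carbonyl oxygen on it, and a single bond joins it to O8. O8 sits on C6, a carbon with one hydrogen, and C6 is double-bonded to C3, which carries one hydrogen and an amino group. The double bond is drawn trans, with O8 and the amino nitrogen on opposite sides. What happens to the rest of the chain? C6-O8 rises to a double bond and C6-C3 drops to a single bond, while the acetyl group passes from O8 to C3. At the saddle point the reacting atoms C5, O8, C6 and C3 stand in a ring of four atoms. What is new in the product? You now have a ketone at C5 and an aldehyde at C6, with O8 as its carbonyl oxygen, and C3 between them bears one hydrogen and the amino group. Electronic energies in the gas phase, barriers from the minimum at the reactant end of the path; both levels on geometries from B3LYP-D3(BJ)/def2-SVP. From B3LYP-D3(BJ)/def2-SVP to ωB97M-V/def2-TZVP this step's barrier goes from 55.4 kcal/mol to 58.3 kcal/mol: by +2.9 kcal/mol. That move has a median of +1.4 kcal/mol in its class (82 steps computed alike) and runs from -0.2 kcal/mol to +2.8 kcal/mol in eight of ten: this step lies over the upper end of that span. The class moves by +1.4 kcal/mol in the median, by less than its allowance; on a single step the median may help or not; what carries over to a next step computed alike is the barrier at B3LYP-D3(BJ)/def2-SVP plus the class's median, with an allowance of 1.6 kcal/mol, as an estimate of the barrier at ωB97M-V/def2-TZVP: in the class itself that held for eight of ten or more of the steps. This step's own barriers, 55.4 kcal/mol at B3LYP-D3(BJ)/def2-SVP and 58.3 kcal/mol at ωB97M-V/def2-TZVP, differ by 2.9 kcal/mol; the class's median added gives a sum of 56.8 kcal/mol, 1.5 kcal/mol away: within the allowance; the allowance is the longer of the span's two sides from the median, so a step beyond the end nearer the median can still lie within the allowance. This step is itself among the 82 steps counted.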